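The forecaster could see the two drawn molecules, the product, the list of bonds that change, and the level and medium at which the answer was wanted; it saw no energy, no length and no bond order. The structures are `C[CH2:6]C` and `O=[C:4]1CCC[NH:2]1`, and the product is the open chain `C[CH:6](C)[C:4](=O)CCC[NH2:2]`. Partner A is `C[CH2:6]C`, which bears C6 and H6, and partner B is `O=[C:4]1CCC[NH:2]1`, which bears N2 and C4. In the labelled reaction `C[CH2:6]C.O=[C:4]1CCC[NH:2]1>>C[CH:6](C)[C:4](=O)CCC[NH2:2]`, C6-C4 forms and N2-H6 forms, while C6-H6 breaks and C4-N2 breaks. The lactam ring of five atoms is thereby opened. The four reacting atoms make a ring of four atoms at the transition state.

The forecaster reasoned that neither molecule offers an activated bond. It thought the alkane carbon-hydrogen bond strong and nonpolar, and it thought the amide carbon a weak electrophile because the nitrogen lone pair is shared with the carbonyl group. The forecaster argued that this sharing would have to be given up as C4-N2 stretches. Help from the two methyl groups on C6 and from opening the ring was expected to count for little. A hydrogen passing between two heavy atoms with poor overlap should, to the forecaster, carry a very high barrier. The forecaster judged that the transition state would sit in the middle of the path, and it expected the four bonds to be changed to a like degree. The amide bond was expected to be stretched a good way from its short starting length. The hydrogen was expected to stand near the midpoint between C6 and N2.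

The geometry comes before the energy. In the optimised structures, the amide bond starts from a C4-N2 distance of 1.37 Å at the reactant end of the path and reaches a C4-N2 distance of 1.62 Å at the transition state. For this bond, the forecast of 1.95 Å for C4-N2 came out 0.33 Å too long. The bond that receives the hydrogen has an N2-H6 distance of 1.19 Å, on its way to an N2-H6 distance of 1.02 Å at the product end of the path. The blind forecast of 1.35 Å for N2-H6 at the transition state came out 0.16 Å too long. The other two distances at the saddle point are a C6-H6 distance of 1.54 Å and a C6-C4 distance of 2.27 Å.

How far has each bond come? A convention is needed here: by bond order is meant the Wiberg bond order in the IAO basis, by charge the IAO charge, at B3LYP-D3(BJ)/def2-SVP. On the hydrogen's side, C6-H6 stands at 73% of its change in bond order at the transition state, and N2-H6 stands at 56% of its change in bond order. Between the heavy atoms, C4-N2 stands at 42% of its change in bond order, and C6-C4 stands at 34% of its change in bond order. The four bonds have thus changed less evenly than the forecaster expected. Over the whole set, on average the four forming and breaking bonds stand at 51% of their change in bond order. As to where the saddle point lies, the blind forecast that the transition state would be central holds: this is a central transition state.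

The motion across the saddle point has a single imaginary frequency of 1502i cm-1. Within that mode, C6-H6 makes up 60% of the stretching of the four forming and breaking bonds in the imaginary mode, and N2-H6 makes up 39% of the stretching of the four forming and breaking bonds in the imaginary mode.

There remains the height. The convention for energies: barriers are counted from the separated molecules; unless something else is named they are given in electronic energy, in the gas phase, at ωB97M-V/def2-TZVP//B3LYP-D3(BJ)/def2-SVP. At the level of the geometry the cost can be split between the molecules: the 49.4 kcal/mol of electronic energy to distort partner A, the 25.4 kcal/mol of electronic energy to distort partner B and the electronic interaction energy of 0.1 kcal/mol between them add up to the barrier of 74.9 kcal/mol in electronic energy above the separated molecules at B3LYP-D3(BJ)/def2-SVP in the gas phase. A second functional yields a barrier of 79.2 kcal/mol in electronic energy above the separated molecules at M06-2X/def2-TZVP//B3LYP-D3(BJ)/def2-SVP in the gas phase. The reference value is a barrier of 79.7 kcal/mol in electronic energy above the separated molecules at ωB97M-V/def2-TZVP//B3LYP-D3(BJ)/def2-SVP in the gas phase. Against this number, the blind forecast of 80.0 kcal/mol for the barrier in electronic energy above the separated molecules at ωB97M-V/def2-TZVP//B3LYP-D3(BJ)/def2-SVP in the gas phase came out 0.3 kcal/mol too high, which counts as a hit.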